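The cyclopropyl member is drawn as `C1CC1[N+:4](=[CH2:8])[O-:9].FC(F)(F)[C:3]#[CH:1]>>FC(F)(F)[C:3]1=[CH:1][CH2:8][N:4](C2CC2)[O:9]1`, and the ethyl member as `CC[N+:4](=[CH2:8])[O-:9].FC(F)(F)[C:3]#[CH:1]>>CC[N:4]1[CH2:8][CH:1]=[C:3](C(F)(F)F)[O:9]1`. Taken from left to right as drawn, the one reaction is a 1,3-dipolar cycloaddition of a nitrone to an alkyne and so is the other.

One group separates the two structures: the cyclopropyl member has a cyclopropyl group on N4, and the ethyl member has an ethyl group on N4. On the left-hand side of each reaction stand two molecules. One is the nitrone, in which N4 carries a positive formal charge and is double-bonded to the methylene carbon C8 and single-bonded to O9, which carries a negative formal charge. The other is an alkyne with a triple bond C1-C3, where C1 bears a hydrogen and C3 a trifluoromethyl group. On the right-hand side of each reaction stands one molecule, built around a five-membered ring of N4, C8, C1, C3 and O9. Two bonds are new there: C8-C1 and O9-C3. C8-N4 drops to a single bond, and C1-C3, triple on the left, is a double bond on the right. Both formal charges are gone. The changed group sits directly on N4, an atom whose bonds change: on the left it is the nitrogen substituent of the nitrone, and on the right it is attached to the ring nitrogen, outside the ring.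

Either member's reaction energy is a difference between the separate, relaxed molecules of the two sides: right-hand side less left-hand side; two reaction energies within 1.0 kcal/mol of each other are too close to call; otherwise the more negative one is named as the lower; reactants and products keep the structures optimised at B3LYP-D3(BJ)/def2-SVP, at whichever level their energy is computed; what is compared throughout is the electronic reaction energy in the gas phase. The cyclopropyl member has a reaction energy of -54.3 kcal/mol at B3LYP-D3(BJ)/def2-SVP, the ethyl member one of -54.2 kcal/mol, 0.1 kcal/mol from each other: no lower member is named. The cyclopropyl member's reaction energy at ωB97M-V/def2-TZVP amounts to -55.6 kcal/mol, the ethyl member's to -54.2 kcal/mol; the difference comes to 1.4 kcal/mol, and the lower value belongs to the cyclopropyl member. The difference, the ethyl member's reaction energy less the cyclopropyl member's, is itself a reaction energy: that of a formal exchange, the ethyl member's reaction run forwards and the cyclopropyl member's run backwards. As the level changes, the cyclopropyl member's reaction energy shifts by -1.3 kcal/mol, the ethyl member's by 0.0 kcal/mol; the difference between the two changes by 1.3 kcal/mol, from +0.1 kcal/mol to +1.4 kcal/mol. From 297 reactions of this class 293 pairs were formed and counted: a reaction energy shifts by 0.9 kcal/mol in the median, a difference by 0.7 kcal/mol (sizes only); eight in ten differences change by 1.9 kcal/mol at most; a lower member can be named at B3LYP-D3(BJ)/def2-SVP in 188 pairs: at ωB97M-V/def2-TZVP the same member is lower in 174, the other in none, and the call is too close in 14; this pair was itself counted. Given a further pair from this class, the difference at ωB97M-V/def2-TZVP can be put equal to the one at B3LYP-D3(BJ)/def2-SVP, a rule that is off by 1.9 kcal/mol or less eight times out of ten; in 174 of the 188 ranked pairs the lower member stays the same; for a single reaction energy the median shift is 0.9 kcal/mol, above the difference's 0.7 kcal/mol yet under two times that; the accuracy of either level is not what these counts test. This pair's own difference changes by 1.3 kcal/mol between the two settings, within the rule's 1.9 kcal/mol; at B3LYP-D3(BJ)/def2-SVP no lower member can be named, while at ωB97M-V/def2-TZVP the cyclopropyl member lies lower.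

How often such an estimate holds was counted on some computed cases of the class; for further cases it may hold less often.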